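The same two molecules, `C[C:3](C)=[C:1]=O` and `C[C:7]#[C:8]Br`, can join up in two ways, and the paths differ in which end of the alkyne goes to which end of the ketene. Start with the ketene. C3 carries two methyl groups and is double-bonded to C1, the carbonyl carbon. In the alkyne, C7 carries a methyl group, C8 carries the bromine, and a triple bond joins the two. Each ketene carbon takes one alkyne carbon as a new partner, so a ring closes. Either way the product is drawn with a four-membered ring.

One way is the lighter-group carbon to carbonyl carbon path, `C[C:3](C)=[C:1]=O.C[C:7]#[C:8]Br>>C[C:3]1(C)[C:1](=O)[C:7](C)=[C:8]1Br`. Here C1-C7 forms and C3-C8 forms. The other way is the heavier-group carbon to carbonyl carbon path, `C[C:3](C)=[C:1]=O.C[C:7]#[C:8]Br>>C[C:3]1(C)[C:1](=O)[C:8](Br)=[C:7]1C`. Here C1-C8 forms and C3-C7 forms. On both paths C3-C1 drops to a single bond and C7-C8 drops to a double bond. In `C[C:7]1=[C:8](Br)[C:3](C)(C)[C:1]1=O`, the methyl-bearing C7 is bonded to the carbonyl carbon and the bromine-bearing C8 to C3. In `CC1=C(Br)C(=O)C1(C)C`, those two partners are swapped.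

For anyone planning to make one of these ring compounds, the questions are plain. How high is the barrier on each path? What is the gap between them? At each transition state, which of the two new bonds has come further?

For following the new bonds, by bond order is meant the Wiberg bond order in the IAO basis, at B3LYP-D3(BJ)/def2-SVP. Take the lighter-group carbon to carbonyl carbon path, where C7 meets C1 and C8 meets C3. C1-C7 has covered 56% of the way to its product bond order at the transition state of the lighter-group carbon to carbonyl carbon path, and C3-C8 has covered 16% of the way to its product bond order. On average the two forming bonds stand at 36% of their change in bond order.

Turn now to the heavier-group carbon to carbonyl carbon path, where C8 meets C1 and C7 meets C3. C1-C8 has covered 46% of the way to its product bond order at the transition state of the heavier-group carbon to carbonyl carbon path, and C3-C7 has covered 13% of the way to its product bond order. On average the two forming bonds stand at 29% of their change in bond order.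

Next come the energies. The level is ωB97M-V/def2-TZVP//B3LYP-D3(BJ)/def2-SVP in the gas phase and the energies are given in electronic energy, unless something else is named; a barrier is counted from the separated molecules. With both transition states in hand, the gap between them is the thing to look at. In the calculation, from the heavier-group carbon to carbonyl carbon path to the lighter-group carbon to carbonyl carbon path the barrier in electronic energy above the separated molecules at ωB97M-V/def2-TZVP//B3LYP-D3(BJ)/def2-SVP in the gas phase goes up by 2.2 kcal/mol, from 25.5 kcal/mol to 27.7 kcal/mol. The heavier-group carbon to carbonyl carbon path is favoured over the lighter-group carbon to carbonyl carbon path, of the paths computed.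

What sets the two transition states apart? Begin with where they stand on the way from the starting pair to the ring. The transition state is early in both paths. Set side by side, the mean share of their change in bond order that the two forming bonds have made at the transition state of the lighter-group carbon to carbonyl carbon path, 36%, is larger than that at the transition state of the heavier-group carbon to carbonyl carbon path, 29%.

How evenly is the work shared between the two new bonds on each path? C1-C8 is further along than C3-C7 at the transition state of the heavier-group carbon to carbonyl carbon path, and at the transition state of the lighter-group carbon to carbonyl carbon path, C1-C7 is further along than C3-C8. As one figure for that balance, the synchronicity at the transition state of the heavier-group carbon to carbonyl carbon path, 0.43, and that at the transition state of the lighter-group carbon to carbonyl carbon path, 0.44, are about the same.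

And the two ring compounds themselves, set against the starting pair? The reaction energy in electronic energy between the separate, relaxed molecules of the two sides at ωB97M-V/def2-TZVP//B3LYP-D3(BJ)/def2-SVP in the gas phase on the heavier-group carbon to carbonyl carbon path, -52.1 kcal/mol, and that on the lighter-group carbon to carbonyl carbon path, -52.7 kcal/mol, are about the same.

Last, one further look at the two barriers. The barrier in electronic energy above the separated molecules at B3LYP-D3(BJ)/def2-SVP in the gas phase on the heavier-group carbon to carbonyl carbon path, 19.3 kcal/mol, and that on the lighter-group carbon to carbonyl carbon path, 20.0 kcal/mol, are about the same.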